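`C[C:1](=[CH2:8])[C:7](F)=[CH2:3].C1CC1[CH:2]=[O:9]`

Draw the six reactions side by side and the diene stays the same: `[CH2:8]=[C:1](C)[C:7](=[CH2:3])F`. It carries a methyl group on C1 and a fluorine on C7, and its two open ends, C8 and C3, are bare methylene carbons. The fluorine therefore sits one atom in from C3, and the methyl group one atom in from C8. The partner is an aldehyde, and the group on its carbon C2 is what varies, directly on a reacting atom. We have a cyclopropyl group in `[O:9]=[CH:2]C1CC1`, a trifluoromethyl group in `O=CC(F)(F)F`, a methyl group in `CC=O`, a methoxymethyl group in `COCC=O`, a methoxycarbonyl group in `COC(=O)C=O` and an ethyl group in `CCC=O`.

Three of these groups hold carbon and hydrogen alone: methyl, ethyl and cyclopropyl, which brings a three-membered ring onto C2. The other three carry fluorine or oxygen. Trifluoromethyl puts three fluorines on the atom joined to C2, methoxycarbonyl puts a carbon-oxygen double bond on that atom, and methoxymethyl puts a methylene between C2 and its oxygen.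

The change itself is the same in all six. Written out for the methyl member, it is `C[C:1](=[CH2:8])[C:7](F)=[CH2:3].C[CH:2]=[O:9]>>C[C:1]1=[C:7](F)[CH2:3][C@H:2](C)[O:9][CH2:8]1`. C3-C2 forms and C8-O9 forms, two new bonds in all. C7-C1 rises to a double bond, C3-C7 drops to a single bond, C1-C8 drops to a single bond and C2-O9 drops to a single bond. The reacting atoms form a ring of six atoms at the transition state, and the product, `C[C:1]1=[C:7](F)[CH2:3][C@H:2](C)[O:9][CH2:8]1` in the methyl case, keeps that ring with the fluorine on C7 and the methyl group on C1.

What order of barriers would these drawings lead one to? The forecaster reasoned that the aldehyde would act as the electron-poor partner. It reasoned that whatever made the carbonyl carbon more electrophilic would lower the barrier. The forecaster expected that the trifluoromethyl group would withdraw hardest and give the lowest barrier. The forecaster judged that the ester group would come second because part of its pull would be shared across two carbonyls. The methoxymethyl group should withdraw weakly through its oxygen and sit in the middle. The alkyl groups were expected to release electron density and raise the barrier, methyl least and ethyl a little more. The forecaster expected that cyclopropyl would come highest because its bent bonds would conjugate with the carbonyl.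

Now for energies: what follows is electronic energy at ωB97M-V/def2-TZVP on geometries from B3LYP-D3(BJ)/def2-SVP in the gas phase wherever nothing else is named, with each barrier counted from the separated molecules. The blind forecast that the barriers would rise in the order the trifluoromethyl member, the methoxycarbonyl member, the methoxymethyl member, the methyl member, the ethyl member and the cyclopropyl member holds as far as the calculation tells them apart: in rising order of the barrier in electronic energy above the separated molecules at ωB97M-V/def2-TZVP//B3LYP-D3(BJ)/def2-SVP in the gas phase: the trifluoromethyl member, 15.7 kcal/mol; the methoxycarbonyl member, 16.9 kcal/mol; the methoxymethyl member, 21.7 kcal/mol; the methyl member, 26.0 kcal/mol, and the ethyl member, 26.3 kcal/mol, about the same; the cyclopropyl member, 27.9 kcal/mol. The spread across the series is a range of 12.2 kcal/mol between the lowest and the highest value of the barrier in electronic energy above the separated molecules at ωB97M-V/def2-TZVP//B3LYP-D3(BJ)/def2-SVP in the gas phase in the series. Beside it stands a range of 13.7 kcal/mol between the lowest and the highest value of the barrier in electronic energy above the separated molecules at B3LYP-D3(BJ)/def2-SVP in the gas phase in the series.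

The reaction energy comes next, the step from the separate molecules to the ring. Laid out member by member, in rising order of the reaction energy in electronic energy between the separate, relaxed molecules of the two sides at ωB97M-V/def2-TZVP//B3LYP-D3(BJ)/def2-SVP in the gas phase: the trifluoromethyl member, -36.0 kcal/mol; the methoxycarbonyl member, -32.6 kcal/mol; the methoxymethyl member, -29.7 kcal/mol; the methyl member, -27.7 kcal/mol, and the ethyl member, -27.4 kcal/mol, about the same; the cyclopropyl member, -25.0 kcal/mol. Does the reaction energy go along with the barrier here?

Among the six members, in every pair that differs in both, the lower barrier in electronic energy above the separated molecules at ωB97M-V/def2-TZVP//B3LYP-D3(BJ)/def2-SVP in the gas phase goes with the lower reaction energy between the separate, relaxed molecules of the two sides.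

Now to the atoms themselves, where the bond orders are of Wiberg's kind, in the IAO basis and the charges are IAO charges, at B3LYP-D3(BJ)/def2-SVP. C2 carries the varied group. Its charge is the next thing to read. In rising order of the charge on C2 at the transition state: the methoxycarbonyl member, 0.11 e, and the trifluoromethyl member, 0.12 e, about the same; the cyclopropyl member, 0.17 e, and the methoxymethyl member, 0.17 e, and the ethyl member, 0.18 e, and the methyl member, 0.18 e, about the same. Does the charge on C2 go along with the barrier?

Among the six members, in every pair that differs in both, the lower barrier in electronic energy above the separated molecules at ωB97M-V/def2-TZVP//B3LYP-D3(BJ)/def2-SVP in the gas phase goes with the less positive charge on C2 at the transition state; in six further pairs the barrier differs though that charge does not.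

Turning to the other atom of the aldehyde group, in rising order of the charge on O9 at the transition state: the ethyl member, -0.47 e, and the methoxymethyl member, -0.47 e, and the cyclopropyl member, -0.46 e, and the methyl member, -0.46 e, and the trifluoromethyl member, -0.46 e, about the same; the methoxycarbonyl member, -0.43 e. On the diene side, the two methylene ends carry -0.33 e on C3 at the transition state of the trifluoromethyl member and -0.15 e on C8. Beside those stand -0.33 e on C3 at the transition state of the cyclopropyl member and -0.13 e on C8.

Then there are the two new bonds, C3-C2 and C8-O9. The optimised structures begin with lengths of 1.97 Å for C3-C2 and 2.20 Å for C8-O9 at the transition state of the trifluoromethyl member, and at the transition state of the trifluoromethyl member, C8-O9 is less advanced than C3-C2. The transition state of the trifluoromethyl member is early. Next to these stand lengths of 2.05 Å for C3-C2 and 2.02 Å for C8-O9 at the transition state of the methoxycarbonyl member and lengths of 1.99 Å for C3-C2 and 2.09 Å for C8-O9 at the transition state of the methoxymethyl member. At the transition state of the methoxymethyl member, C8-O9 is less advanced than C3-C2. The three groups of carbon and hydrogen come to lengths of 2.01 Å for C3-C2 and 2.05 Å for C8-O9 at the transition state of the methyl member, lengths of 2.01 Å for C3-C2 and 2.07 Å for C8-O9 at the transition state of the ethyl member and lengths of 2.01 Å for C3-C2 and 2.03 Å for C8-O9 at the transition state of the cyclopropyl member. At the transition state of the ethyl member, C3-C2 is further along than C8-O9. The transition state of the methoxycarbonyl member is central, and the transition state of the methoxymethyl member is central. And the C8-O9 distance at the transition state, does it go along with the barrier?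

Among the six members, in eight of the ten pairs that differ in both, the lower barrier in electronic energy above the separated molecules at ωB97M-V/def2-TZVP//B3LYP-D3(BJ)/def2-SVP in the gas phase goes with the longer C8-O9 distance at the transition state, in the other two with the shorter; in four further pairs the barrier differs though that distance does not.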